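`COC[C@@H:4]1[CH:1]=[CH:2][CH2:9][O:8][S@:3]1=O>>COC/[CH:4]=[CH:1]/[CH:2]=[CH2:9].O=[S:3]=[O:8]`

`O=[S@:3]1[O:8][CH2:9][CH:2]=[CH:1][C@@H:4]1c1ccccc1Cl>>O=[S:3]=[O:8].Clc1ccccc1/[CH:4]=[CH:1]/[CH:2]=[CH2:9]`

One class holds both reactions shown: taken from left to right as drawn, either one is a retro-hetero-Diels-Alder loss of sulfur dioxide from a sultine to a diene.

The single change between the two structures is the group on C4: a methoxymethyl group in the methoxymethyl member, a 2-chlorophenyl group in the 2-chlorophenyl member. The methoxymethyl group is bound to C4 through its methylene carbon, the 2-chlorophenyl group through the ring carbon next to the one bearing chlorine. The left-hand side of each reaction holds one molecule, a six-membered ring of C4, C1, C2, C9, O8 and S3, with a double bond between C1 and C2 and a further oxygen doubly bonded to S3. The right-hand side holds two molecules, a diene and sulfur dioxide. In both reactions two ring bonds break, C4-S3 and C9-O8. C4-C1 and C2-C9 each rise to a double bond, and C1-C2 drops to a single bond. O8-S3 rises to a double bond in sulfur dioxide. On the left-hand side the changed group sits directly on an atom whose bonds change: C4, the ring carbon bonded to S3. On the right-hand side it sits on the same atom, now a terminal carbon of the diene chain C4, C1, C2, C9.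

A difference of 1.0 kcal/mol or less is too close to call; above that, the lower reaction energy is the more negative or less positive one; at neither level is a structure relaxed again: reactants and products stand as optimised at B3LYP-D3(BJ)/def2-SVP; for both members the reaction energy is taken between the separate, relaxed molecules of the two sides, right-hand side less left-hand side; neither the kind of energy nor the medium changes: each number is an electronic reaction energy in the gas phase.

At B3LYP-D3(BJ)/def2-SVP the methoxymethyl member shows a reaction energy of 15.2 kcal/mol, the 2-chlorophenyl member one of 12.9 kcal/mol: a difference of 2.3 kcal/mol, and the 2-chlorophenyl member lies lower.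

Taken at ωB97M-V/def2-TZVP, the reaction energy is 8.7 kcal/mol in the methoxymethyl member's case and 7.5 kcal/mol in the 2-chlorophenyl member's; the difference comes to 1.2 kcal/mol, and the lower value belongs to the 2-chlorophenyl member.

The 2-chlorophenyl member's reaction energy less the methoxymethyl member's equals the energy of an exchange on paper, in which the 2-chlorophenyl member's reaction runs forwards and the methoxymethyl member's backwards.

The step from B3LYP-D3(BJ)/def2-SVP to ωB97M-V/def2-TZVP changes the reaction energy of the methoxymethyl member by -6.5 kcal/mol and that of the 2-chlorophenyl member by -5.4 kcal/mol; the difference reads -2.3 kcal/mol at B3LYP-D3(BJ)/def2-SVP and -1.2 kcal/mol at ωB97M-V/def2-TZVP and so changes by 1.1 kcal/mol.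

Within the class (240 counted pairs from 221 reactions), 0.4 kcal/mol is the median size of a difference's change, 5.6 kcal/mol that of a reaction energy's shift; in eight pairs out of ten the change is 1.4 kcal/mol or less; for the 132 pairs that can be ranked at B3LYP-D3(BJ)/def2-SVP, the ranking at ωB97M-V/def2-TZVP is the same in 105, reversed in none and too close to call in 27; that count includes this pair.

Looking ahead to the next pair of this class, the difference at B3LYP-D3(BJ)/def2-SVP is kept as the estimate at ωB97M-V/def2-TZVP, with 1.4 kcal/mol either way covering eight cases out of ten; the ranking is kept in 105 of 132 ranked pairs; one reaction energy alone shifts by 5.6 kcal/mol in the median, at least double the 0.4 kcal/mol of a difference; the counts compare one setting with the other and give no verdict on either level.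

The rule, applied to this pair, misses by 1.1 kcal/mol, within the 1.4 kcal/mol allowed; and the 2-chlorophenyl member keeps the lower reaction energy from B3LYP-D3(BJ)/def2-SVP to ωB97M-V/def2-TZVP.

How often such an estimate holds was counted on some computed cases of the class; for further cases it may hold less often.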